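What bonds change when the ketene and formaldehyde join in `CC[C:7](C)=[C:8]=O.[CH2:6]=[O:3]>>CC[C@:7]1(C)[C:8](=O)[O:3][CH2:6]1`, and how high is the barrier of this step?

C7 carries an ethyl group and a methyl group and holds no hydrogen. Its neighbour C8 stands between C7 and the ketene oxygen, with a double bond to each, so the ketene has two cumulated double bonds. Formaldehyde is a methylene end joined to an oxygen: C6 carries two hydrogens and has a double bond to O3.

The product is drawn with a ring of four atoms, three carbons and one oxygen. Reading round that ring gives C7, C8, O3, C6 and back to C7, so both atoms of the formaldehyde and two carbons of the ketene are ring atoms. Two bonds form in this step. C7-C6 is a new bond between the ketene carbon with the two alkyl groups and the methylene carbon. C8-O3 is a new bond between the carbonyl carbon of the ketene and the formaldehyde oxygen. C7-C8 drops to a single bond. C6-O3 drops to a single bond. The oxygen outside the ring keeps its double bond to C8.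

In the product C7 has four carbon neighbours: the ethyl group, the methyl group, C8 and C6. These four differ, so C7 is a stereocentre, and the product is drawn as one enantiomer. C8 is bonded to C7, to O3 and to the carbonyl oxygen, which makes an ester group closed into the ring. C6 is a methylene between C7 and O3. The energy of this change comes next.

Energies are electronic, at B3LYP-D3(BJ)/def2-SVP; the barrier is counted from the complex of the two partners; each number in a solvent rests on single points at the gas-phase geometries and is set against the gas phase; 0.5 kcal/mol or less counts as about the same. For this step the calculation gives a barrier of 26.9 kcal/mol in the gas phase. With the conductor-like model, acetonitrile lowers the barrier by 0.7 kcal/mol; toluene lowers it by 0.3 kcal/mol: the second counts as about the same as in the gas phase. With SMD, acetonitrile lowers the barrier by 0.8 kcal/mol; toluene lowers it by 0.4 kcal/mol: the second counts as about the same as in the gas phase. For each solvent the two continuum models, the conductor-like one and SMD, give barriers within 0.5 kcal/mol of each other. Charges are IAO charges. The labelled atoms are C7, the ketene carbon with the ethyl and methyl groups, C8, the carbonyl carbon of the ketene, C6, the formaldehyde carbon, and O3, the formaldehyde oxygen; C7-C6 and C8-O3 form, C7-C8 drops to a single bond and C6-O3 drops to a single bond. Signs aside, the labelled atoms bear about as much charge at the transition state as at the reactant end of the path. Take 100 steps computed alike whose labelled atoms bear about as much charge, signs aside, at the transition state: acetonitrile in the conductor-like model lowers the barrier in 51 of them, leaves it about the same in 33 and raises it in 16; this step is among the 51 with the lower barrier; in SMD acetonitrile lowers this step's barrier.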